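Note to self on the hydrogen shift in `C=CC(C)[C-]=[NH2+]`. The forecaster could see the two drawn structures, the list of bonds that change, and the method that would be applied. It could see no energy, no distance and no bond order. The labelled reaction is `C=C[CH:9](C)[C-:6]=[NH2+:2]>>C=C/[C:9](C)=[CH:6]/[NH2:2]`.

What the drawing says: C6 carries a formal negative charge and is drawn with a double bond to N2, which carries the formal positive charge. C9 is the neighbour of C6 and holds H9, a methyl group and a vinyl group. H9 moves over. C9-H9 breaks, C6-H9 forms. In the product C9-C6 is drawn as a double bond and N2 is a plain amino group. The reacting atoms C9, H9 and C6 make a ring of three.

The forecast, in short. The forecaster reasoned that the reactant could equally be pictured as a carbene at C6 with the nitrogen lone pair feeding its empty orbital. It reasoned that this donation should make C6 a reluctant taker of H9, so the shift should cost something real. Against that, the forecaster argued that the hydrogen on C9 should be easy to give up, since C9 is allylic and methyl-bearing. It also expected the conjugated product to make the step release a lot of energy. Weighing these, the forecaster guessed a barrier of middling height. For the geometry, the forecaster thought that the energy release would pull the saddle point toward the reactant side, while it expected the reluctance of C6 to push it back. It therefore expected H9 to bridge the two carbons somewhat closer to C9 than to C6, and its guess for the transition state was central.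

Now the calculation, geometry to start with. The saddle point shows lengths of 1.31 Å for C6-H9 and 1.35 Å for C9-H9 at the transition state, and the mode that carries H9 across has a single imaginary frequency of 1362i cm-1. As for the course of the path, the path runs in one stage. A word on definitions: charges are IAO charges and bond orders are Wiberg bond orders in the IAO basis, at B3LYP-D3(BJ)/def2-SVP. With these, the calculation gives C6-H9 with a bond order of 0.46 at the transition state and C9-H9 with a bond order of 0.43. For the pair, on average the two forming and breaking bonds stand at 50% of their change in bond order.

Energies next, and the convention holds throughout: the level is ωB97M-V/def2-TZVP//B3LYP-D3(BJ)/def2-SVP in the gas phase and the energies are given in electronic energy, unless something else is named; a barrier is counted from the minimum at the reactant end of the path. The calculation gives a barrier of 24.3 kcal/mol in electronic energy above the minimum at the reactant end of the path at ωB97M-V/def2-TZVP//B3LYP-D3(BJ)/def2-SVP in the gas phase. For the whole step it gives a reaction energy of -36.5 kcal/mol in electronic energy between the minima at the two ends of the path at ωB97M-V/def2-TZVP//B3LYP-D3(BJ)/def2-SVP in the gas phase.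

Verdicts, item by item. On the height of the climb: the blind forecast of 21.0 kcal/mol for the barrier in electronic energy above the minimum at the reactant end of the path at ωB97M-V/def2-TZVP//B3LYP-D3(BJ)/def2-SVP in the gas phase came out 3.3 kcal/mol too low. On the forming bond: the blind forecast of 1.38 Å for C6-H9 at the transition state came out 0.07 Å too long, which counts as a hit. On the breaking bond: the forecast of 1.28 Å for C9-H9 came out 0.07 Å too short, which counts as a hit. On where the saddle point lies: the blind forecast that the transition state would be central holds: the saddle point is central.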